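Both reactions do the same job: an azide group on a six-membered ring that holds two nitrogens turns back and closes onto the ring nitrogen beside it. Drawn with labels, the parent case is `c1c[c:2]([N:5]=[N+:8]=[N-:1])[n:4]cn1>>c1c[c:2]2[n:5][n:8][n:1][n:4]2cn1`. The azide is attached to C2 through N5, its end nitrogen is N1, and the ring nitrogen next to C2 is N4. One new bond forms, N4-N1. The product carries a new five-membered ring fused to the old six-membered one. It is one molecule in and one molecule out, with no reagent to think about.

The one change is a fluorine in place of a hydrogen, which gives `[N-:1]=[N+:8]=[N:5][c:2]1cc(F)nc[n:4]1` as the starting azide of the fluoro member. That fluorine sits on a ring carbon that neither gains nor loses a bond and that is next to no reacting atom: it is two bonds from C2 and three bonds from N4.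

What does a fluorine that distant do to the ring closure? Does the barrier move at all, and in which direction? Do the reacting atoms look any different at the two transition states? And where does each step end?

What follows is electronic energy at ωB97M-V/def2-TZVP on geometries from B3LYP-D3(BJ)/def2-SVP in the gas phase wherever nothing else is named, with each barrier counted from the reactant at its lowest located minimum. Going from the hydrogen member to the fluoro member raises the barrier in electronic energy above the reactant at its lowest located minimum at ωB97M-V/def2-TZVP//B3LYP-D3(BJ)/def2-SVP in the gas phase by 1.4 kcal/mol, from 20.6 kcal/mol to 22.0 kcal/mol.

Now the two transition states, one at a time, beginning with the only bond that is drawn as new. N4 and N1 are its two atoms, so the charges on that pair are the place to look. Charges are IAO charges and bond orders are Wiberg bond orders in the IAO basis, at B3LYP-D3(BJ)/def2-SVP. The two members are about the same in the charge on N4 and the charge on N1, all at the transition state.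

How far along the path does each saddle point stand? The transition state of the hydrogen member is early, while the transition state of the fluoro member is central.

Then the end of the step: ring closure delivers `c1cc2nnnn2cn1` for the hydrogen member and `Fc1cc2nnnn2cn1` for the fluoro member. The reaction energy in electronic energy between the separate, relaxed molecules of the two sides at ωB97M-V/def2-TZVP//B3LYP-D3(BJ)/def2-SVP in the gas phase for the fluoro member, 2.4 kcal/mol, is higher than that for the hydrogen member, -1.1 kcal/mol.

Last comes the geometry method's own view of the pair, where the barrier in electronic energy above the reactant at its lowest located minimum at B3LYP-D3(BJ)/def2-SVP in the gas phase for the hydrogen member, 21.0 kcal/mol, is lower than that for the fluoro member, 22.6 kcal/mol.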